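What happens to the bonds of the two molecules in `[BH3-:4][NH3+:7].COC(=O)OC[C:9](C)=[O:3]>>[BH2:4][NH2:7].COC(=O)OC[C@@H:9](C)[OH:3]`?

As drawn, from left to right, this step is a transfer of two hydrogens from an amine borane to a carbonyl group.

Two bonds form and two break: H7-O3 and H4-C9 are new on the product side, and H7-N7 and B4-H4 are gone. In the same step C9-O3 drops to a single bond. The two hydrogens come from neighbouring atoms, H7 from nitrogen N7 and H4 from boron B4, and they end on the two atoms of one carbonyl group, the former H7 on oxygen O3 and the former H4 on carbon C9.

The amine borane `[BH3-:4][NH3+:7]` has three hydrogens on B4 and three on N7, with a formal negative charge on B4 and a formal positive charge on N7. The ketone `COC(=O)OC[C:9](C)=[O:3]` has a methyl group and a methylene group on C9, and that methylene group is joined through an oxygen to a methyl carbonate group.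

On the product side, `[BH2:4][NH2:7]` has two hydrogens on B4 and two on N7, and neither atom bears a formal charge. The other product, `COC(=O)OC[C@@H:9](C)[OH:3]`, is a secondary alcohol with a hydroxyl group at O3. Its C9 bears four different groups and is a stereocentre, drawn with one defined configuration.

Everything here is at B3LYP-D3(BJ)/def2-SVP in the gas phase, the geometries and harmonic frequencies too; in this class two molecules become two others; the two reaction energies told here are taken between the separate, relaxed molecules of the two sides, as the product side's energy less the reactant side's; free energies are for ideal gases at 298.15 K, each species at 1 atm. This step has an electronic reaction energy of -22.1 kcal/mol; in free energy it stands at -19.2 kcal/mol: a correction of +2.9 kcal/mol. By itself the entropy term is +1.3 kcal/mol: no molecule is gained or lost, so little free motion is traded for vibration or back; the rest of the correction, +1.6 kcal/mol, is zero-point energy and thermal enthalpy. Class aside, over 2,071 computed steps in which two molecules become two others, none larger than 23 non-hydrogen atoms, the median correction is +1.9 kcal/mol, four in five from +0.1 kcal/mol to +3.7 kcal/mol; a step of an unknown class can go by this: add 1.9 kcal/mol to its electronic reaction energy, give or take 1.8 kcal/mol. A step run backwards has the opposite correction, though, so that estimate holds only for steps like those counted. Counting this class alone, 296 steps give a median correction of +2.2 kcal/mol, four in five between +1.1 kcal/mol and +2.9 kcal/mol; this step's own correction lies at the upper end of that range. The reaction energy in free energy of a further step of this class is estimated by its electronic reaction energy plus 2.2 kcal/mol, the margin being 1.1 kcal/mol, that range's farthest reach from its median; such a margin covers the correction alone and says nothing of how accurate either reaction energy is. Here the rule by the count of molecules yields -20.2 kcal/mol and the calculation -19.2 kcal/mol: a gap of 1.0 kcal/mol, inside that rule's margin of 1.8 kcal/mol. By the class's rule the estimate is -22.1 kcal/mol plus 2.2 kcal/mol, or -19.9 kcal/mol: a gap of 0.7 kcal/mol to the computed -19.2 kcal/mol, inside that rule's margin of 1.1 kcal/mol; the nearer estimate is the class's.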